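`CO[C:3]1=[C:6](c2ccccn2)[CH2:7][N:8]=[N:9][CH2:1]1>>CO[C:3]([C:6](c1ccccn1)=[CH2:7])=[CH2:1].[N:8]#[N:9]`

`CO[C:3]1=[C:6](COC(C)=O)[CH2:7][N:8]=[N:9][CH2:1]1>>CO[C:3]([C:6](COC(C)=O)=[CH2:7])=[CH2:1].[N:8]#[N:9]`

The pair shown is made of two reactions of a single class: from left to right as drawn, a retro-Diels-Alder loss of dinitrogen from a 3,6-dihydropyridazine to a diene each time.

Single change between the two structures: the group on C6, a 2-pyridyl ring in the 2-pyridyl member and an acetoxymethyl chain in the acetoxymethyl member. Left-hand side, each member: one six-membered ring carrying a methoxy group. Going round it, the atoms are C1, C3, C6, C7, N8 and N9, with double bonds at C3-C6 and N8-N9 and methylene carbons at C1 and C7. Right-hand side, each member: two separate molecules, an open-chain diene and dinitrogen. The bond changes are the same for both members. C7-N8 breaks and C1-N9 breaks, which opens the ring and releases the two nitrogens as one molecule. C6-C3 drops to a single bond. C7-C6 and C3-C1 each rise to a double bond, leaving C1 and C7 as the methylene ends of the diene. N9-N8 is a triple bond on the right-hand side. Where the changed group sits: on the left-hand side, directly on C6, a ring carbon whose bonds to C3 and C7 both change. On the right-hand side it is still on C6, now an inner carbon of the diene, with C3 and C7 as neighbours.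

Only the level changes; the reaction energies stay electronic and in the gas phase; lower means more negative or less positive, and a lower member is named only where the two differ by more than 1.0 kcal/mol; the four numbers rest on the structures optimised at B3LYP-D3(BJ)/def2-SVP; both reaction energies are defined alike: the difference between the separate, relaxed molecules of the two sides, with the left-hand side subtracted.

The 2-pyridyl member has a reaction energy of -38.7 kcal/mol at M06-2X/def2-TZVP, the acetoxymethyl member one of -40.0 kcal/mol; the difference comes to 1.3 kcal/mol, and the lower value belongs to the acetoxymethyl member.

The 2-pyridyl member's reaction energy at ωB97M-V/def2-TZVP amounts to -38.1 kcal/mol, the acetoxymethyl member's to -38.6 kcal/mol: too close to call, the difference being 0.5 kcal/mol.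

On paper, the acetoxymethyl member's reaction forwards and the 2-pyridyl member's backwards add up to an exchange, whose energy is the acetoxymethyl member's reaction energy less the 2-pyridyl member's.

Putting ωB97M-V/def2-TZVP in place of M06-2X/def2-TZVP shifts the 2-pyridyl member's reaction energy by +0.6 kcal/mol and the acetoxymethyl member's by +1.4 kcal/mol; that takes the difference from -1.3 kcal/mol to -0.5 kcal/mol: a change of 0.8 kcal/mol.

For this class the count runs over 315 pairs, which draw on 253 reactions: 0.3 kcal/mol is the median size of a difference's change, 1.2 kcal/mol that of a reaction energy's shift; in eight pairs out of ten the change is 0.6 kcal/mol or less; of 227 pairs with a lower member at M06-2X/def2-TZVP, that member is still the lower at ωB97M-V/def2-TZVP in 211, the other one in none, and the call is too close in 16; this pair is part of that count.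

In the case of one more pair from this class, take the difference at ωB97M-V/def2-TZVP to be its value at M06-2X/def2-TZVP: within 0.6 kcal/mol of that value eight times out of ten; the ranking is kept in 211 of 227 ranked pairs; one reaction energy alone shifts by 1.2 kcal/mol in the median, at least double the 0.3 kcal/mol of a difference; agreement between the two settings is counted; the accuracy of either level is a separate matter.

This pair: a change of 0.8 kcal/mol in the difference, outside the 0.6 kcal/mol that covers eight pairs in ten; the acetoxymethyl member lies lower at M06-2X/def2-TZVP, while at ωB97M-V/def2-TZVP no lower member can be named.

How often such an estimate holds was counted on some computed cases of the class; for further cases it may hold less often.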